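`c1ccc([N+:3](=[CH2:1])[O-:5])cc1.NC(=O)[CH:8]=[CH2:2]`

Bonds to make: C1-C2 and O5-C8, in this step as drawn: `c1ccc([N+:3](=[CH2:1])[O-:5])cc1.NC(=O)[CH:8]=[CH2:2]>>NC(=O)[C@@H:8]1[O:5][N:3](c2ccccc2)[CH2:1][CH2:2]1`. As drawn, from left to right, this step is a 1,3-dipolar cycloaddition of a nitrone to an alkene. On the left is a nitrone. C1 is its methylene carbon, double-bonded to N3; N3 carries a phenyl group and a formal plus charge, and O5, bonded to N3, carries a formal minus charge. Its partner is acrylamide: C2 is the terminal methylene carbon, double-bonded to C8, and C8 bears one hydrogen and the carbamoyl group. On the right is one molecule, a saturated five-membered ring with its atoms in the order C1, C2, C8, O5, N3. C1-C2 is a new bond joining the nitrone carbon to the methylene end of the alkene. O5-C8 is a new bond joining the nitrone oxygen to the carbon with the carbamoyl group. No bond is cut outright in the drawing: C1-N3 drops to a single bond, and C2-C8 drops to a single bond. The product carries no formal charges. C8 is a stereocentre, with hydrogen, the carbamoyl group, O5 and C2 as its four substituents, and the product is drawn with one configuration there. Electronic energies in the gas phase are used throughout; a reaction energy is the difference between the separate, relaxed molecules of the two sides; one set of geometries, optimised at B3LYP-D3(BJ)/def2-SVP, serves both levels. This step's reaction energy reads -39.9 kcal/mol at B3LYP-D3(BJ)/def2-SVP and -41.3 kcal/mol at ωB97M-V/def2-TZVP: a shift of -1.4 kcal/mol. Over 482 counted steps of this class, the median shift is -3.8 kcal/mol and eight of ten fall between -6.0 kcal/mol and -2.4 kcal/mol; this step, one of those counted, lies over that span. For a further step of this class, the reaction energy at ωB97M-V/def2-TZVP is estimated as the one at B3LYP-D3(BJ)/def2-SVP less 3.8 kcal/mol, allowing 2.2 kcal/mol, that span's farthest reach from its median; such a margin covers the move from one level to the other and says nothing of the error left at the second. Worked on this step, -39.9 kcal/mol less 3.8 kcal/mol makes -43.7 kcal/mol; the value computed at ωB97M-V/def2-TZVP is -41.3 kcal/mol, a gap of 2.4 kcal/mol, outside the margin.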